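`C[N:2]=[N+:1]=[N-:4].CC(C)OC[C:5]#[CH:9]`

The methyl group sits on N2, at one end of the azide, and N4 at the other end carries no group, with N1 between them bearing the formal positive charge. On the alkyne, C9 bears a hydrogen, and C5 bears a methylene group joined through an ether oxygen to an isopropyl group. The reaction as drawn is `C[N:2]=[N+:1]=[N-:4].CC(C)OC[C:5]#[CH:9]>>CC(C)OC[c:5]1[n:4][n:1][n:2](C)[cH:9]1`. As drawn, from left to right, this step is a 1,3-dipolar cycloaddition of an azide to an alkyne. The new bonds N2-C9 and N4-C5 form and close a ring, giving `CC(C)OCc1cn(C)nn1`.

The forecaster judged both substituents to be electronically mild. The forecaster thought that the methyl group would do little to the frontier orbitals of the azide. It reasoned that the alkyne would behave as a simple monosubstituted acetylene. The forecaster assumed that this uncatalysed step would be slow and would need heating. It also thought that orbital matching would be slightly less favourable here than in the other orientation, so it expected a barrier a little above that of the alternative. The forecaster expected an exothermic step because a carbon-carbon triple bond and two nitrogen-nitrogen multiple bonds would give way to a ring with two new sigma bonds.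

For the energies that follow, energies are given in electronic energy at ωB97M-V/def2-TZVP//B3LYP-D3(BJ)/def2-SVP in the gas phase and a barrier is counted from the separated molecules, unless something else is named. The saddle point stands at a barrier of 18.4 kcal/mol above the separated molecules, in electronic energy at ωB97M-V/def2-TZVP//B3LYP-D3(BJ)/def2-SVP in the gas phase. The blind forecast of 28.0 kcal/mol for the barrier in electronic energy above the separated molecules at ωB97M-V/def2-TZVP//B3LYP-D3(BJ)/def2-SVP in the gas phase came out 9.6 kcal/mol too high.

The count can also begin elsewhere, since the two partners form a complex at the reactant end of the path. From that complex the calculation gives a barrier of 22.4 kcal/mol above the complex of the two partners, in electronic energy at ωB97M-V/def2-TZVP//B3LYP-D3(BJ)/def2-SVP in the gas phase. The distance between the two zeros can also be stated at the level of the geometries. Counted from the complex of the two partners the barrier in electronic energy at B3LYP-D3(BJ)/def2-SVP in the gas phase is 5.7 kcal/mol higher than counted from the separated molecules. One caution: in a basis of this size each partner borrows the other's basis functions once the two are close, which lowers the complex and the transition state by a few kcal/mol against the separated molecules (basis-set superposition).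

The next question is what the same geometries give at other levels. On the geometries optimised at B3LYP-D3(BJ)/def2-SVP, the saddle point's and those of the minima on both sides, the barrier in electronic energy above the separated molecules in the gas phase comes to 12.7 kcal/mol at B3LYP-D3(BJ)/def2-SVP, 18.4 kcal/mol at M06-2X/6-311+G(d,p), 16.5 kcal/mol at M06-2X/6-31G(d), 20.5 kcal/mol at ωB97X-D/def2-TZVP and 18.4 kcal/mol at ωB97M-V/def2-TZVP. Three shifts can be read against the geometry's own level. From B3LYP-D3(BJ)/def2-SVP to M06-2X/6-31G(d)//B3LYP-D3(BJ)/def2-SVP the barrier, counted from the separated molecules, rises by 3.8 kcal/mol; both barriers are in electronic energy in the gas phase. In the same comparison, from B3LYP-D3(BJ)/def2-SVP to M06-2X/6-311+G(d,p)//B3LYP-D3(BJ)/def2-SVP the barrier, counted from the separated molecules, rises by 5.7 kcal/mol; both barriers are in electronic energy in the gas phase. Finally, from B3LYP-D3(BJ)/def2-SVP to ωB97X-D/def2-TZVP//B3LYP-D3(BJ)/def2-SVP the barrier, counted from the separated molecules, rises by 7.8 kcal/mol; both barriers are in electronic energy in the gas phase.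

The step ends in the ring. The path has a reaction energy of -72.9 kcal/mol between the minima at the two ends of the path, in electronic energy at ωB97M-V/def2-TZVP//B3LYP-D3(BJ)/def2-SVP in the gas phase. The geometry's own level gives a reaction energy of -71.3 kcal/mol between the minima at the two ends of the path, in electronic energy at B3LYP-D3(BJ)/def2-SVP in the gas phase. The two sides show a reaction energy of -77.0 kcal/mol between the separate, relaxed molecules of the two sides, in electronic energy at ωB97M-V/def2-TZVP//B3LYP-D3(BJ)/def2-SVP in the gas phase. The blind forecast of -60.0 kcal/mol for the reaction energy in electronic energy between the separate, relaxed molecules of the two sides at ωB97M-V/def2-TZVP//B3LYP-D3(BJ)/def2-SVP in the gas phase came out 17.0 kcal/mol too high.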